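I begin with what stays the same. The urea, the aromatic rings, the pyrrolidine ring and its carboxylic acid keep every bond on both sides of the step. Here is the molecule: `c1(ccc(NC(Nc2ccccc2)=O)cc1)-c1cc[c:3]([C:6]([N:2]2[C@@H:7](CC[CH2:5]2)[C:4](O)=O)=[O:1])cn1`. I find the moving part at C6-N2, the link between the carbonyl carbon and the pyrrolidine nitrogen. The motion is a turn around the carbon-nitrogen bond in a tertiary amide. I read what each end carries. C6 holds O1 and the pyridine carbon C3. N2 holds the ring carbons C5 and C7, and C7 holds the acid carbon C4. Both energies and geometries were taken from a neural network potential, OrbMol v2. I want the forecast on the page before any result.

The forecaster saw an aroyl carbonyl joined to a pyrrolidine nitrogen, and reasoned that donation from the nitrogen lone pair gave the axis partial double-bond character. It judged the start favourable, with the acid on C7 placed to donate its hydrogen to O1 and the substituted carbon held away from the pyridine ring. At the end it saw that contact lost and the acid crowding the twisted pyridine, with only weak contacts to the ring in return, and it placed the end uphill. For the barrier it began from the moderate value it took as typical of tertiary benzamides in vacuum, then reasoned that the electron-poor pyridine competed less for the carbonyl while the pyrrolidine nitrogen donated well. It added the cost of losing the hydrogen bond to O1, but judged that the acid could partly switch to the pyramidalised nitrogen at the saddle and recover much of that cost. With resonance gone at the saddle, it took the axis to stretch almost to a single bond.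

Now I open the calculation. I follow the ring carbons first. C7 and C5 trade places: C7 is on the side of O1 in the starting form, C5 in the final form. The torsion angle O1-C6-N2-C5 is about 160° in the starting form, 54° at the top of the barrier and about 0° in the final form. The torsion O1-C6-N2-C7 passes from about 0° in the starting form to -69° at the top of the barrier and to about -160° in the final form. At the top of the barrier C7 and C5 straddle the carbonyl plane and lean toward O1. Next I check the axis itself. At the top of the barrier C6-N2 stands at 1.44 Å; it is 1.36 Å in the starting form and 1.36 Å in the final form. For the axis at the transition state the forecast was 1.45 Å, 0.01 Å too long. Now I look at the nitrogen. The total of the bond angles around N2 goes from 357° in the starting form to about 335° at the top of the barrier and to 357° in the final form. Only one of the two paths over the top was followed. Then I check the other bonds at C6. C6-C3 moves from 1.50 Å in the starting form to 1.48 Å at the top of the barrier and to 1.50 Å in the final form. C6-O1 passes from 1.22 Å through 1.21 Å at the top of the barrier to 1.22 Å. I look beyond the axis. The group joined through C3-C6 turns as well, and a turn about C7-C4 comes with the motion. The energies come last. Values are gas-phase electronic energy, measured from the starting form. I read a barrier of 12.1 kcal/mol. The path began from one starting conformer. For the barrier the forecast was 17.0 kcal/mol, 4.9 kcal/mol too high. The step ends 1.2 kcal/mol below its start, which leaves 13.3 kcal/mol for the reverse step. On end minus start the forecaster named 3.0 kcal/mol, which is 4.2 kcal/mol too high. I note one last thing about these energies. The potential was built to copy ωB97M-V in def2-TZVPD.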